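`N#C/[CH:9]=[CH:7]/[CH:2]=[CH2:6].C/[CH:4]=[CH:3]/C#N`

Six carbon atoms carry every change in this step, and at the saddle point they form a ring: C6, C2, C7 and C9 come from the diene `N#C/[CH:9]=[CH:7]/[CH:2]=[CH2:6]`, C4 and C3 from its partner `C/[CH:4]=[CH:3]/C#N`. The shape of that saddle point is exo.

What happens within the ring can be read from the drawn structures. C6-C3 forms and C9-C4 forms, which joins the two molecules at both ends. C6-C2 drops to a single bond, C7-C9 drops to a single bond, and C3-C4 drops to a single bond. C2-C7 rises to a double bond. The outcome is the cyclohexene `C[C@@H:4]1[C@H:9](C#N)[CH:7]=[CH:2][CH2:6][C@H:3]1C#N`, in which C9 and C3 each bear a cyano group and C4, between them, bears the methyl group.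

How high does the saddle point lie above the two separate molecules, and how does the answer depend on the level that is asked? An energy needs a convention: the level is B3LYP-D3(BJ)/def2-SVP in the gas phase and the energies are given in electronic energy, unless something else is named; a barrier is counted from the separated molecules. The saddle point and the minima on both sides were optimised at that level; each other level enters as a single point on those structures.

At the geometry's own level the calculation finds a barrier in electronic energy above the separated molecules at B3LYP-D3(BJ)/def2-SVP in the gas phase that comes to 15.5 kcal/mol. The ring closure comes with a -38.1 kcal/mol reaction energy in electronic energy between the separate, relaxed molecules of the two sides at B3LYP-D3(BJ)/def2-SVP in the gas phase.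

What is found with the dispersion correction left out of the level's name? The single points yield a barrier in electronic energy above the separated molecules at B3LYP/def2-SVP//B3LYP-D3(BJ)/def2-SVP in the gas phase that comes to 26.7 kcal/mol. As a shift, set against B3LYP-D3(BJ)/def2-SVP, B3LYP/def2-SVP//B3LYP-D3(BJ)/def2-SVP raises the barrier, counted from the separated molecules, by 11.2 kcal/mol, both in electronic energy in the gas phase. For the reaction as a whole this level has a -28.2 kcal/mol reaction energy in electronic energy between the separate, relaxed molecules of the two sides at B3LYP/def2-SVP//B3LYP-D3(BJ)/def2-SVP in the gas phase.

What of the triple-zeta basis set with the correction kept? Here the result is a barrier in electronic energy above the separated molecules at B3LYP-D3(BJ)/def2-TZVP//B3LYP-D3(BJ)/def2-SVP in the gas phase that comes to 18.8 kcal/mol. In terms of the shift, set against B3LYP-D3(BJ)/def2-SVP, B3LYP-D3(BJ)/def2-TZVP//B3LYP-D3(BJ)/def2-SVP raises the barrier, counted from the separated molecules, by 3.2 kcal/mol, both in electronic energy in the gas phase. Beside it stands a -31.3 kcal/mol reaction energy in electronic energy between the separate, relaxed molecules of the two sides at B3LYP-D3(BJ)/def2-TZVP//B3LYP-D3(BJ)/def2-SVP in the gas phase.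

Which number comes from another hybrid with that triple-zeta basis set? The computed value is a barrier in electronic energy above the separated molecules at PBE0-D3(BJ)/def2-TZVP//B3LYP-D3(BJ)/def2-SVP in the gas phase that comes to 15.8 kcal/mol. Against the home level, set against B3LYP-D3(BJ)/def2-SVP, PBE0-D3(BJ)/def2-TZVP//B3LYP-D3(BJ)/def2-SVP moves the barrier, counted from the separated molecules, by 0.2 kcal/mol, which counts as about the same, both in electronic energy in the gas phase. The product side is given as a -43.0 kcal/mol reaction energy in electronic energy between the separate, relaxed molecules of the two sides at PBE0-D3(BJ)/def2-TZVP//B3LYP-D3(BJ)/def2-SVP in the gas phase.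

One level remains, a range-separated one with the basis set of the geometry. Its single points have a barrier in electronic energy above the separated molecules at ωB97X-D/def2-SVP//B3LYP-D3(BJ)/def2-SVP in the gas phase that comes to 19.2 kcal/mol, and for the cyclohexene a -47.2 kcal/mol reaction energy in electronic energy between the separate, relaxed molecules of the two sides at ωB97X-D/def2-SVP//B3LYP-D3(BJ)/def2-SVP in the gas phase. For the barrier's shift, set against B3LYP-D3(BJ)/def2-SVP, ωB97X-D/def2-SVP//B3LYP-D3(BJ)/def2-SVP raises the barrier, counted from the separated molecules, by 3.6 kcal/mol, both in electronic energy in the gas phase.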